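Cyanomethyl member: `N#CC/[CH:9]=[CH:4]/[CH2:3][B:5](Cl)Cl>>N#CC[C@H:9]([CH:4]=[CH2:3])[B:5](Cl)Cl`

4-cyanophenyl member: `N#Cc1ccc(/[CH:9]=[CH:4]/[CH2:3][B:5](Cl)Cl)cc1>>N#Cc1ccc([C@H:9]([CH:4]=[CH2:3])[B:5](Cl)Cl)cc1`

One class holds both reactions shown: taken from left to right as drawn, either one is a 1,3-borotropic shift of an allylboron compound.

One change separates the two: C9 carries a cyanomethyl group in the cyanomethyl member and a 4-cyanophenyl group in the 4-cyanophenyl member.

Left-hand side, both members: an open-chain allylboron compound. C9 and C4 are joined by a double bond, C4 is bonded to the methylene carbon C3, and C3 holds B5, the boron with its two chlorines.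

Right-hand side, both members: an isomer of that compound. C9 is now a stereocentre carrying a hydrogen, B5, C4 and the varied group, and C3 is a terminal methylene end.

Bonds, told once for both: B5-C9 is a new bond, B5-C3 is lost, C3-C4 rises to a double bond, and C4-C9 drops to a single bond.

Where the group sits: on C9 on both sides, so directly on an atom whose bonds change. On the left, C9 is an alkene carbon; on the right, it is bonded to boron. In the cyanomethyl member a methylene carbon links C9 to the cyano group. In the 4-cyanophenyl member a ring carbon is bonded to C9, and the cyano group stands para to that carbon.

A difference of 1.0 kcal/mol or less is too close to call; above that, the lower reaction energy is the more negative or less positive one; reactants and products keep the structures optimised at B3LYP-D3(BJ)/def2-SVP, at whichever level their energy is computed; both reaction energies are defined alike: the difference between the reactant and the product, each at its lowest located minimum, with the left-hand side subtracted; gas phase and electronic energy are common to the four reaction energies.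

Taken at M06-2X/def2-TZVP, the reaction energy is 2.2 kcal/mol in the cyanomethyl member's case and 5.7 kcal/mol in the 4-cyanophenyl member's: the cyanomethyl member is lower in reaction energy by 3.5 kcal/mol.

For the reaction energy at ωB97M-V/def2-TZVP the calculation returns 2.2 kcal/mol for the cyanomethyl member and 4.7 kcal/mol for the 4-cyanophenyl member: the cyanomethyl member is lower in reaction energy by 2.5 kcal/mol.

On paper, the 4-cyanophenyl member's reaction forwards and the cyanomethyl member's backwards add up to an exchange, whose energy is the 4-cyanophenyl member's reaction energy less the cyanomethyl member's.

The cyanomethyl member's reaction energy shifts by 0.0 kcal/mol between M06-2X/def2-TZVP and ωB97M-V/def2-TZVP; the 4-cyanophenyl member's shifts by -1.0 kcal/mol; that takes the difference from +3.5 kcal/mol to +2.5 kcal/mol: a change of 1.0 kcal/mol.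

Within the class (130 counted pairs from 95 reactions), signs aside, the median is 0.4 kcal/mol for a reaction energy's shift and 0.6 kcal/mol for a difference's change, and 1.0 kcal/mol bounds the change in eight pairs out of ten; 99 pairs can be ranked at M06-2X/def2-TZVP, and at ωB97M-V/def2-TZVP the ranking is unchanged in 95, reversed in none and lost, as too close, in 4; this pair is one of the pairs counted for the class.

For a pair of the class that was not counted, take the difference as it stands at M06-2X/def2-TZVP and use that value at ωB97M-V/def2-TZVP: eight pairs out of ten stay within 1.0 kcal/mol; the lower member stays the lower in 95 of 99 pairs that can be ranked; for a single reaction energy the median shift, 0.4 kcal/mol, is not above the 0.6 kcal/mol by which a difference changes; the counts compare one setting with the other and give no verdict on either level.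

This pair's own difference changes by 1.0 kcal/mol between the two settings, within the rule's 1.0 kcal/mol; and the cyanomethyl member keeps the lower reaction energy from M06-2X/def2-TZVP to ωB97M-V/def2-TZVP.

How often such an estimate holds was counted on some computed cases of the class; for further cases it may hold less often.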